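Read as drawn, the step `[H]/N=C(\C[C:1](=C)[NH2:5])[CH:8]=[O:7]>>[H]/N=C1\C[C:1](=C)[O:7][CH:8]1[NH2:5]` has an aldehyde group at one end of its carbon chain and an amino group on an alkene carbon at the other. A carbon-nitrogen bond forms, a carbon-oxygen bond forms, a carbon-nitrogen bond breaks and a carbon-oxygen double bond becomes a single bond: this step and the other members of its class, steps that start from one molecule, taken from two public data sets and computed anew, share this pattern of bonds. For the class it counts which bonds change and which of them share an atom, nothing else in the molecule; no member has more than 9 non-hydrogen atoms. The reactant is an open-chain molecule. Its aldehyde carbon C8 bears one hydrogen, is double-bonded to O7, and is attached to an imine carbon whose nitrogen carries one hydrogen. A methylene bridge links that imine carbon to C1. C1 bears the amino group through N5 and is double-bonded to a terminal methylene end. Two carbon atoms, the imine carbon and the bridging methylene, separate C1 from C8. The reacting atoms are C1, N5, C8 and O7. The new bond N5-C8 forms, and the new bond C1-O7 forms. C1-N5 breaks, and C8-O7 drops to a single bond. At the saddle point the reacting atoms form a ring of four atoms. New in the product is a five-membered ring of C1, O7, C8, the imine carbon and the bridging methylene, with O7 as its one ring atom other than carbon. C1 now bears O7 in place of N5, and C8 bears O7, the amino group and one hydrogen. Both barriers count from the minimum at the reactant end of the path, at B3LYP-D3(BJ)/def2-SVP in the gas phase, with geometries and harmonic frequencies of that level; in this class one molecule passes through the saddle point. Zero-point energy is what a molecule's vibrations keep at absolute zero; a barrier takes in its change from starting point to saddle point. This step's barrier goes from 68.4 kcal/mol in electronic energy to 67.9 kcal/mol with zero-point energy: by -0.5 kcal/mol. Among 104 steps of this class the correction runs from -3.2 kcal/mol to -0.8 kcal/mol in four cases of five, with -1.8 kcal/mol as its median; the step told here lies over that range. With only the electronic barrier of a further step in hand: take off 1.8 kcal/mol, keep 1.4 kcal/mol as margin; at least four of five counted steps lay inside. Here: 66.6 kcal/mol with the median correction, 67.9 kcal/mol by the calculation: 1.3 kcal/mol apart, inside the margin; the margin is the longer of that range's two sides from the median, so a step beyond the end nearer the median can still lie inside it.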